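Let us begin at the reactant end of the path, with the molecule exactly as drawn. Here is the whole reaction, with labels on the reacting atoms: `CC[C:9]1=[CH:2][CH2:6][C:7](=O)[O:3][C@@H:1]1C>>CC/[C:9]([CH:2]=[CH2:6])=[CH:1]\C.O=[C:7]=[O:3]`. Walk round the ring on the left with me. C9 carries the ethyl group and has a double bond to C2. C2 is joined to the methylene carbon C6, and C6 to the carbonyl carbon C7. C7 is joined to the ring oxygen O3, and O3 to C1. C1 carries the methyl group and a hydrogen, and it closes the ring back to C9. That makes a ring of six atoms, five carbons and one oxygen.

As drawn, from left to right, this step is a retro-hetero-Diels-Alder loss of carbon dioxide from a 3,6-dihydro-2-pyranone to a diene.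

What has to happen to get from the left side to the right? Compare the two sides atom by atom. Two ring bonds break, C6-C7 and C1-O3. Once they are gone, C7 leaves with O3 and its carbonyl oxygen as `O=[C:7]=[O:3]`. In that small molecule, O3-C7 rises to a double bond. The four carbons C6, C2, C9 and C1 stay joined as a chain, and that chain is the diene `[CH2:6]=[CH:2]/[C:9](=[CH:1]/C)CC`. Look at how its bonds are redrawn. C6-C2 rises to a double bond, C9-C1 rises to a double bond, and C2-C9 drops to a single bond. The ethyl group stays on C9 and the methyl group stays on C1, and C1, a stereocentre in the ring, ends up as a carbon of a double bond.

That leaves you with three open questions. How high is the top of the climb? Where along the path does the transition state lie? And do C6-C7 and C1-O3 change together, or one after the other?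

To follow the path we need two conventions. What follows is electronic energy at B3LYP-D3(BJ)/def2-SVP in the gas phase wherever nothing else is named, with each barrier counted from the minimum at the reactant end of the path. Charges are IAO charges and bond orders are Wiberg bond orders in the IAO basis.

Now put your eye on the two ring bonds that break, the one from the methylene carbon to the carbonyl carbon and the one from the methyl-bearing carbon to the ring oxygen. 2% into the stretch of the path in which the bonds change, the electronic energy at B3LYP-D3(BJ)/def2-SVP in the gas phase stands at 12.1 kcal/mol above the minimum at the reactant end of the path; C6-C7 is 1.53 Å long (bond order 0.94), C1-O3 is 1.60 Å long (0.82).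

Move on along the path and look at the same pair again, comparing each length and each bond order with the values you have just seen. 50% into that stretch the energy stands at 35.4 kcal/mol; C6-C7 is 1.71 Å long (bond order 0.70), C1-O3 is 2.18 Å long (0.31).

The point at 50% of that stretch is not the path's end: its energy stands 34.0 kcal/mol above the minimum at the product end of the path. For the step as drawn, the calculation gives a reaction energy in electronic energy between the minima at the two ends of the path at B3LYP-D3(BJ)/def2-SVP in the gas phase that comes to 1.4 kcal/mol.

How high, then, is the top of the climb? The calculation finds a barrier in electronic energy above the minimum at the reactant end of the path at B3LYP-D3(BJ)/def2-SVP in the gas phase that comes to 35.5 kcal/mol. Right beside it stands a barrier in electronic energy above the minimum at the reactant end of the path at ωB97M-V/def2-TZVP//B3LYP-D3(BJ)/def2-SVP in the gas phase that comes to 41.3 kcal/mol.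

And where does that top lie? The transition state comes at 54% of the stretch of the path in which the bonds change. Judged by how far the bond changes have come, the transition state is central.

That brings you to the last question, the one about the two breaking bonds. The path has a single stage. Along the path C1-O3 changes before C6-C7. You can put places on that: C1-O3 is half changed at 40% of the stretch of the path in which the bonds change, and C6-C7 is half changed at 63% of that stretch. What about the moment at the top of the climb? At the transition state, C1-O3 is further along than C6-C7.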